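Start at the reactant end of the path, where the two partners stand with all their drawn bonds in place. The reaction as drawn is `COC[C:3]#[CH:7].C1CO[BH:2]O1>>COC/[CH:3]=[CH:7]/[B:2]1OCCO1`. Take the left side atom by atom with me. In the alkyne, `[CH:7]#[C:3]COC`, C3 and C7 are joined by a triple bond. C7 is the terminal carbon and carries one hydrogen. C3 carries a methylene group, and that methylene is tied through an oxygen to a methyl group. In the borane, `[BH:2]1OCCO1`, B2 carries H2 and two ring oxygens, and a two-carbon bridge links those two oxygens. Now read the right side. Boron stands on C7, the former H2 stands on C3, and the boron keeps its ring. C7-C3 is drawn there as a double bond. Count the changes with me: two bonds form, C7-B2 and C3-H2, and one breaks, B2-H2. You now have the whole task in front of you, and it involves the four atoms C7, C3, B2 and H2.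

The step drawn here, read from left to right, is a hydroboration of an alkyne by a free monomeric borane, boron and hydrogen adding to one side over four centres.

Two conventions go in place now. Unless something else is named, barriers are counted from the complex of the two partners and given in electronic energy, in the gas phase, at B3LYP-D3(BJ)/def2-SVP, and by bond order is meant the Wiberg bond order in the IAO basis.

Look at C7-B2, C3-H2 and B2-H2 here: once 2% of the stretch of the path in which the bonds change lies behind, the electronic energy at B3LYP-D3(BJ)/def2-SVP in the gas phase has come to 21.7 kcal/mol above the complex of the two partners; C7-B2 measures 2.33 Å (bond order 0.14), C3-H2 measures 2.31 Å (0.00), B2-H2 measures 1.20 Å (0.93).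

Where does the transition state lie? The transition state lies at 40% of the stretch of the path in which the bonds change. How high does it stand? The climb comes out as a barrier of 39.2 kcal/mol above the complex of the two partners, in electronic energy at B3LYP-D3(BJ)/def2-SVP in the gas phase. Beside it stands a barrier of 38.6 kcal/mol above the complex of the two partners, in electronic energy at ωB97M-V/def2-TZVP//B3LYP-D3(BJ)/def2-SVP in the gas phase.

How far have the three bonds moved in order at that saddle point? At the transition state the three forming and breaking bonds stand, on average, at 33% of their change in bond order; under 40% counts as early and over 60% as late, so it is early; the per cent of the stretch measures something else, the place on the way. And how does C7-B2 stand against the other two bonds there? At the transition state, C7-B2 is further along than C3-H2, and at the transition state, C7-B2 is further along than B2-H2. The path runs in one stage.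

Now turn to H2 and its two bonds, C3-H2 and B2-H2, and take C7-B2 with them: once 97% of the stretch of the path in which the bonds change lies behind, the electronic energy at B3LYP-D3(BJ)/def2-SVP in the gas phase has come to 8.8 kcal/mol below the complex of the two partners; C7-B2 measures 1.53 Å (bond order 0.95), C3-H2 measures 1.11 Å (0.87), B2-H2 measures 1.98 Å (0.04). The path goes on beyond the point at 97% of that stretch: the energy there is still 35.9 kcal/mol above the minimum at the product end of the path. The calculation gives a -44.7 kcal/mol reaction energy between the minima at the two ends of the path, in electronic energy at B3LYP-D3(BJ)/def2-SVP in the gas phase.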